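Student: What happens in this step, `C1C[C@@]2(C)[C@@H]3C[C@H](C([C@@H](O)[C@@]3(CC[C@@]2(C2=CC(c3c([c:1]c(c(OC)c3C(=O)O)OC[CH:2]=[CH2:3])[C@]12C)=O)C)C)=O)C>>C[C@@H]1C[C@H]2[C@@]3(CC[C@@]4(C(=CC(=O)c5c4[c:1]4c(OC[CH:2][CH2:3]4)c(c5C(O)=O)OC)[C@]3(CC[C@@]2(C)[C@@H](C1=O)O)C)C)C`?

Tutor: One bond has to form, C3-C1, and no pair of atoms comes apart. C3-C2 is the double bond of the allyl group in the reactant, and in the product C3-C2 is a single bond. Now look at what sits around these atoms. C1 is the aromatic carbon that carries the radical. One neighbour of C1 bears the allyloxy oxygen, and the other neighbour bears a ring carbon with a methyl group on it. C2 is joined to the methylene next to that oxygen, and C3 is the terminal methylene. In the product, the unpaired electron is drawn on C2.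

The step is an attack of an aryl radical on an allyl group that makes a six-membered ring.

That leaves three questions. How far apart are C3 and C1 at the saddle, and what has happened to C3-C2 there? How high does the barrier lie? Where does the step finish in energy?

The optimised structure has C3-C1 measuring 2.29 Å at the transition state and a C3-C2 distance of 1.35 Å at the saddle point. Set beside these are a C3-C2 distance of 1.32 Å at the path's reactant end and a C3-C2 distance of 1.49 Å at the product end of the path. The closed ring has C3-C1 at 1.52 Å at the path's end.

For the energies, the zero is the path's first minimum, in gas-phase electronic energy. The neural network potential OrbMol v2 gave coordinates and energies. This step has an 8.1 kcal/mol barrier. Its overall balance is a -29.0 kcal/mol reaction energy between the minima at either end. The barrier comes from a single starting conformer. The potential approximates ωB97M-V with def2-TZVPD.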